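Shown `O(c1c(N2C[C@@H]([C@@H]([N:4](CCC[CH2:1][Br:6])C)[C@@H](C2)C)C)c(F)cc2c(c(cn(c12)C1CC1)C(=O)O)=O)C>>Fc1c(c(OC)c2c(c(c(C(O)=O)cn2C2CC2)=O)c1)N1C[C@@H]([C@@H]([N+:4]2(C)[CH2:1]CCC2)[C@H](C)C1)C.[Br-:6]`, the forecaster thought first of the price of separating charge. The change drawn is a displacement of bromide by an amine of the same chain, which closes a ring. Two bonds change: N4-C1 forms and C1-Br6 breaks. In the product the new ring has five members and its nitrogen carries a positive charge.

The forecaster reasoned that two neutral centres turning into a cation and an anion would be the main cost. It expected the departing bromide to get no outside help, and that would make the step much harder. Other features should ease the barrier. The forecaster reasoned that three alkyl groups on N4 would make it rich in electrons and able to bear positive charge. A large molecule should also be polarisable, and bromide should leave readily. The forecaster thought the closure would cost little entropy because the chain would only have to fold. The tether was thought to hold N4 near C1. Two features should work the other way. The forecaster expected a four-carbon tether to fall short of a perfectly linear approach. It reasoned that the two methyl-bearing carbons flanking the ring carbon on N4 would burden the forming quaternary centre. The forecaster judged the two sets of factors against each other to arrive at one figure for the barrier. At the saddle point it expected C1-Br6 to be stretched well beyond its normal length, because it reasoned that the bromide would have to be largely expelled. It expected N4-C1 at the transition state to be fairly advanced and somewhat longer than the final bond.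

For the numbers, the scale is gas-phase free energy (298 K and 1 atm, Grimme's treatment of low modes), from the reactant-side minimum, if nothing else is said. A neural network potential named OrbMol v2 supplied both energies and geometries. The closure costs a 25.7 kcal/mol barrier. The blind forecast of 25.0 kcal/mol for the barrier lay 0.7 kcal/mol too low. For the whole step there stands a reaction energy of 5.7 kcal/mol from one end of the path to the other, the products staying together as an ion pair. The barrier rests on one starting conformer.

GFN2-xTB supplied the bond orders, of Wiberg's kind. The saddle point carries an N4-C1 bond order of 0.34 in the transition state and a C1-Br6 bond order of 0.53. For the bond to bromine, the optimised structures give C1-Br6 of length 1.95 Å at the start of the path and C1-Br6 measuring 2.51 Å in the transition structure. The forecast of 2.55 Å for C1-Br6 was 0.04 Å too long. For the bond to nitrogen, they give N4-C1 at 1.52 Å at the end of the path and N4-C1 measuring 2.03 Å in the transition structure. The forecast of 2.05 Å for N4-C1 ended up 0.02 Å too long. The potential imitates ωB97M-V/def2-TZVPD. The uphill reaction energy belongs to the gas phase. A polar solvent stabilises the ammonium and bromide ions, and there such a ring closure runs downhill.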